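What happens to the atoms in this step, and how high is its barrier: `c1coc([C:2](CCC/[CH:4]=[CH:1]/[CH:9]=[CH2:5])=[CH2:8])n1>>c1coc([C@@:2]23CCC[C@@H:4]2[CH:1]=[CH:9][CH2:5][CH2:8]3)n1`?

Two bonds have to be made and no bond has to be broken: C5-C8 forms and C4-C2 forms. The step drawn here, read from left to right, is an intramolecular Diels-Alder reaction. The reactant, `[CH2:5]=[CH:9]/[CH:1]=[CH:4]/CCC[C:2](=[CH2:8])c1ncco1`, is one open chain that carries one heterocycle. Its four-carbon diene runs C4, C1, C9, C5, with double bonds drawn between C4 and C1 and between C9 and C5, and a single bond drawn between C1 and C9. C5 is a methylene end with two hydrogens. C1 and C9 each carry one hydrogen, and C4 carries one hydrogen and the tether. The partner double bond lies between C2 and C8. C8 is a methylene end as well, with two hydrogens. C2 carries no hydrogen: its two substituents are the tether and an oxazole ring, attached through the ring carbon that stands between oxygen and nitrogen. The tether is a chain of three methylene groups joining C2 to C4, and it links the diene and the partner double bond within one molecule.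

Four drawn bonds change their order in the same step. C9-C1 rises to a double bond. C5-C9 drops to a single bond. C1-C4 drops to a single bond, and C8-C2 drops to a single bond.

The product, `[CH:9]1=[CH:1][C@H:4]2CCC[C@@:2]2(c2ncco2)[CH2:8][CH2:5]1`, holds a new six-membered ring of C2, C4, C1, C9, C5 and C8, with its one double bond between C1 and C9. The tether closes a second, five-membered ring through C2 and C4, and the two rings share the new bond between these atoms. C2 now bears four carbon neighbours, one of them in the oxazole ring, and C4 bears one hydrogen.

B3LYP-D3(BJ)/def2-SVP for energies, geometries and harmonic frequencies alike, an ideal gas at 298.15 K and 1 atm; in this class one molecule passes through the saddle point, and barriers count from the reactant at its lowest located minimum. Added here are the changes in zero-point energy and thermal enthalpy and the entropy term, which is minus the temperature times the change in entropy. This reaction's barrier: 20.5 kcal/mol in electronic energy, 24.7 kcal/mol in free energy; the correction is +4.2 kcal/mol. One molecule keeps its translation and nearly all its rotation: the entropy term alone comes to +4.8 kcal/mol. 338 reactions counted for the class: a median correction of +4.1 kcal/mol, four in five between +2.8 kcal/mol and +5.1 kcal/mol; here it lies inside that range. For a further reaction of the class: its electronic barrier plus 4.1 kcal/mol, margin 1.3 kcal/mol: enough in at least four of five counted reactions. 20.5 kcal/mol plus 4.1 kcal/mol makes 24.6 kcal/mol; computed: 24.7 kcal/mol; the gap, 0.1 kcal/mol, lies inside the margin.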